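In the furan `CO[c:3]1o[cH:6][cH:2][cH:9]1` a methoxy group sits on C3, which is bonded to the ring oxygen, while C6 on the other side of that oxygen carries a hydrogen. In the aldehyde `c1coc(C[CH:8]=[O:7])n1` the carbonyl carbon C8 carries a hydrogen and a methylene link to an oxazole ring, and O7 is the carbonyl oxygen. The drawn product is `CO[C@@:3]12O[C@@H:6]([CH:2]=[CH:9]1)[C@H:8](Cc1ncco1)[O:7]2`. As drawn, from left to right, this step is a hetero-Diels-Alder reaction of a diene with a heterodienophile. Two bonds form, C6-C8 and C3-O7. C8-O7 drops to a single bond. C6-C2 and C9-C3 each drop to a single bond, and C2-C9 rises to a double bond. The former ring oxygen now bridges C3 and C6, and C3 carries three oxygens. At the transition state the reacting atoms form a ring of six atoms, and the path is exo.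

The forecaster reasoned that the methoxy group would let C3 tolerate positive character. It expected the negative carbonyl oxygen to head for that carbon and the electrophilic carbonyl carbon to take the other terminus. It expected this polarization to lower the barrier, and it expected the sacrifice of the furan ring's stabilization to offset that gain. The forecaster judged that the same sacrifice would also weigh on the reaction energy. It reasoned that a carbon-oxygen double bond would be a weaker partner to trade for two single bonds than a carbon-carbon double bond. Three oxygens on one carbon should bring some stabilization in return, and the forecaster concluded that the step would run downhill.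

How high is the climb, and from where is it counted? The setting, unless another is named: electronic energy, ωB97M-V/def2-TZVP//B3LYP-D3(BJ)/def2-SVP, the gas phase, with a barrier measured from the separated molecules. The saddle point comes with a barrier of 12.3 kcal/mol in electronic energy above the separated molecules at ωB97M-V/def2-TZVP//B3LYP-D3(BJ)/def2-SVP in the gas phase. The blind forecast of 21.0 kcal/mol for the barrier in electronic energy above the separated molecules at ωB97M-V/def2-TZVP//B3LYP-D3(BJ)/def2-SVP in the gas phase lies 8.7 kcal/mol over the calculated value.

The two molecules can also be counted from the complex that they form, and from that zero the calculation has a barrier of 17.7 kcal/mol in electronic energy above the complex of the two partners at ωB97M-V/def2-TZVP//B3LYP-D3(BJ)/def2-SVP in the gas phase. Counted from the complex of the two partners the barrier in electronic energy at B3LYP-D3(BJ)/def2-SVP in the gas phase is 8.8 kcal/mol higher than counted from the separated molecules. The depth of the complex is no sharp number here: in a double-zeta basis close partners borrow each other's basis functions, and that lowers both the complex and the transition state by a few kcal/mol against the separated molecules.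

The next question concerns the level of theory. Keeping the structures of the saddle point and of the minima on both sides as B3LYP-D3(BJ)/def2-SVP gave them, the barrier in electronic energy above the separated molecules in the gas phase is 9.2 kcal/mol at B3LYP-D3(BJ)/def2-SVP, 9.6 kcal/mol at M06-2X/6-31G(d), 10.0 kcal/mol at PBE0-D3(BJ)/def2-TZVP and 12.3 kcal/mol at ωB97M-V/def2-TZVP. Going from B3LYP-D3(BJ)/def2-SVP to M06-2X/6-31G(d)//B3LYP-D3(BJ)/def2-SVP, in electronic energy in the gas phase, moves the barrier, counted from the separated molecules, by 0.4 kcal/mol: the two values count as about the same. Going from B3LYP-D3(BJ)/def2-SVP to PBE0-D3(BJ)/def2-TZVP//B3LYP-D3(BJ)/def2-SVP, in electronic energy in the gas phase, moves the barrier, counted from the separated molecules, by 0.8 kcal/mol: the two values count as about the same.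

Continuum models of a medium come last. The barrier, counted from the separated molecules, rises by 1.2 kcal/mol on the way from the gas phase into a conductor-like polarizable continuum model of toluene, at B3LYP-D3(BJ)/def2-SVP, in electronic energy. The barrier, counted from the separated molecules, rises by 1.1 kcal/mol on the way from the gas phase into the SMD (solvation model based on density) continuum model of toluene, at B3LYP-D3(BJ)/def2-SVP, in electronic energy. The barrier, counted from the separated molecules, rises by 2.2 kcal/mol on the way from the gas phase into a conductor-like polarizable continuum model of acetonitrile, at B3LYP-D3(BJ)/def2-SVP, in electronic energy. The barrier, counted from the separated molecules, rises by 2.2 kcal/mol on the way from the gas phase into the SMD (solvation model based on density) continuum model of acetonitrile, at B3LYP-D3(BJ)/def2-SVP, in electronic energy.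

The path leads on to the bridged product. The step has a reaction energy that comes to -8.9 kcal/mol in electronic energy between the separate, relaxed molecules of the two sides at ωB97M-V/def2-TZVP//B3LYP-D3(BJ)/def2-SVP in the gas phase. The blind forecast of -9.0 kcal/mol for the reaction energy in electronic energy between the separate, relaxed molecules of the two sides at ωB97M-V/def2-TZVP//B3LYP-D3(BJ)/def2-SVP in the gas phase lies 0.1 kcal/mol under the calculated value and counts as a hit. The path has a reaction energy that comes to -3.6 kcal/mol in electronic energy between the minima at the two ends of the path at ωB97M-V/def2-TZVP//B3LYP-D3(BJ)/def2-SVP in the gas phase. It also shows a reaction energy that comes to 3.6 kcal/mol in electronic energy between the minima at the two ends of the path at B3LYP-D3(BJ)/def2-SVP in the gas phase.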